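`c1coc([C:5]#[C:9][CH2:4][O:7][CH:3]=[CH2:6])c1>>c1coc([C:5]([CH2:6][CH:3]=[O:7])=[C:9]=[CH2:4])c1`

`Cl[C:5]#[C:9][CH2:4][O:7][CH:3]=[CH2:6]>>Cl[C:5]([CH2:6][CH:3]=[O:7])=[C:9]=[CH2:4]`

Each of the two reactions drawn here, read from left to right, is a propargyl Claisen-type [3,3]-sigmatropic rearrangement to an allene.

One group separates the two structures: the substituent on C5 is a 2-furyl ring in the 2-furyl member and a chlorine atom in the chloro member. The 2-furyl ring is a five-membered furan, bonded to C5 through the ring carbon next to its oxygen. Everything else in the two reactants is the same. O7 links the methylene carbon C4 to the vinyl carbon C3, and C3 is double-bonded to the methylene end C6. C4 is bonded to the alkyne carbon C9, which is triply bonded to C5. In both reactions C6-C5 forms and O7-C4 breaks, and the reacting atoms form a ring of six atoms at the transition state. C3-O7 rises to a double bond, C6-C3 drops to a single bond and C4-C9 rises to a double bond, while C9-C5 is drawn triple in the reactant and double in the product. The changed group thus sits directly on C5, an atom of the new bond. Each product is an allene, with C5, C9 and C4 in the cumulated unit, and C5 also carries the methylene C6 of an aldehyde side chain ending in C3 and O7.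

The two barriers have the same kind of zero: the reactant at its lowest located minimum; the kind of energy and the medium stay the same throughout: electronic energy, in the gas phase; each structure is the one optimised at B3LYP-D3(BJ)/def2-SVP, whatever the level of its energy; gaps of 1.0 kcal/mol or less are left uncalled.

The 2-furyl member's barrier stands at 28.3 kcal/mol and the chloro member's at 27.2 kcal/mol at B3LYP-D3(BJ)/def2-SVP: the chloro member has the lower barrier, by 1.1 kcal/mol.

The barriers at B3LYP-D3(BJ)/def2-TZVP are 27.2 kcal/mol for the 2-furyl member and 27.1 kcal/mol for the chloro member: 0.1 kcal/mol apart, and so too close to call.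

With the change of level the 2-furyl member's barrier moves by -1.1 kcal/mol and the chloro member's by -0.1 kcal/mol: the gap (the chloro member's barrier less the 2-furyl member's) goes from -1.1 kcal/mol to -0.1 kcal/mol and so moves by 1.0 kcal/mol.

Over 80 counted pairs, made of 55 reactions of this class, 1.2 kcal/mol is the median size of a barrier's move and 0.3 kcal/mol that of a gap's; eight of ten gaps move by 0.4 kcal/mol or less; taken over the 65 pairs whose gap is called at B3LYP-D3(BJ)/def2-SVP: the same order at B3LYP-D3(BJ)/def2-TZVP in 64, the other order in none, too close to call in 1; this pair is one of those counted.

Turning to a further pair of the class, the estimate of the gap at B3LYP-D3(BJ)/def2-TZVP is the gap at B3LYP-D3(BJ)/def2-SVP, to within 0.4 kcal/mol in eight cases of ten; the barriers themselves move at least twice as far: 1.2 kcal/mol in the median against 0.3 kcal/mol; the 0.4 kcal/mol comes from the spread of the gaps' moves and says nothing of the error of either level.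

Worked on this pair: a move of 1.0 kcal/mol, beyond the allowance of 0.4 kcal/mol; and the order that is called at B3LYP-D3(BJ)/def2-SVP cannot be called at B3LYP-D3(BJ)/def2-TZVP.

How often such an estimate holds was counted on some computed cases of the class; for further cases it may hold less often.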